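How high is the barrier of this step, and where do the two moving hydrogens stand at the top?

Let us begin with what the forecaster could see. It had the drawn structures and the list of bonds that change, and it had no number of the calculation. Here is the reaction as drawn: `c1cccc(c1)-n1nc(-c2ccccc2)c(c1)[C@H]1N[C@H]([C@@]([NH2+:10]CCC)(OCC(F)(F)F)[O-:7])CS1.[c:4]1(cccc[nH:3]1)=[O:8]>>C(CO[C@@]([OH:7])([C@H]1N[C@@H](SC1)c1cn(nc1-c1ccccc1)-c1ccccc1)[NH:10]CCC)(F)(F)F.c1c[n:3][c:4](cc1)[OH:8]`

As drawn, the step is a proton relay by way of 2-pyridone which converts a zwitterionic tetrahedral adduct into the neutral one.

Read the structures before anything else. In the substrate, N10 carries H10 and a positive charge, and O7 carries a negative charge on the tetrahedral carbon. In the pyridone, H3 sits on N3 and O8 sits on C4. Across the arrow, N10-H10 and N3-H3 break, while O7-H3 and H10-O8 form.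

Now follow the forecaster's thinking. The forecaster reasoned that charge-separated reactants would be poorly stabilised in the gas phase. The forecaster argued that the trifluoroethoxy group would temper the alkoxide only slightly. It expected that neutralising the two charges should make the step strongly downhill, even after the cost of turning the pyridone into the hydroxypyridine. The forecaster concluded that the barrier should arise mainly from rearranging the contacts between the two partners.

For the look of the top, the forecaster judged the alkoxide to be the strongest base present. It reasoned that H3 should therefore run ahead to O7. The forecaster thought that this would leave a pyridonate-like ring with a strongly basic O8. It assumed that the neutral carbonyl oxygen would be a poor base until H3 had left. H10 should then stay closer to N10 than to O8 at the top, the forecaster inferred. It pictured N10-H10 as clearly stretched from its normal length. The forecaster also expected an early transition state with respect to H10, since the step should release energy.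

Now we can turn to the numbers.

The neural network potential OrbMol v2 provided both energies and geometries. Numbers mean gas-phase electronic energy, counted from the minimum at the start of the path; at the start of the path the molecules form a single complex.

So, how high is the step? The climb comes out as a 4.1 kcal/mol barrier. The blind guess of 3.0 kcal/mol for the barrier lies 1.1 kcal/mol under the calculated value. Only one starting arrangement and conformer of the partners was followed.

Next come the bonds. The reactants show N10-H10 at 1.04 Å in the path's first minimum and an N3-H3 distance of 1.05 Å in the path's first minimum. The products show O7-H3 of length 0.99 Å at the product end and an H10-O8 distance of 1.00 Å at the end of the path.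

Bond orders are of Wiberg's kind, taken from GFN2-xTB.

Take H3 and its surroundings at the transition state. The structure there has N3-H3 measuring 1.34 Å at the saddle and an O7-H3 distance of 1.16 Å in the transition structure. The matching figures in bond order are an N3-H3 bond order of 0.37 and an O7-H3 bond order of 0.49. In the pyridone ring, the calculation finds an O8-C4 bond order of 1.38.

Then comes H10, the proton the forecast put numbers on. Its two contacts show an N10-H10 bond order of 0.70 and an H10-O8 bond order of 0.19. On the nitrogen side, the optimised structure has N10-H10 measuring 1.10 Å at the transition state. The guess of 1.22 Å for N10-H10 is 0.12 Å longer than the calculated value. On the oxygen side, the computed geometry has H10-O8 at 1.50 Å at the saddle point. The guess of 1.32 Å for H10-O8 is 0.18 Å shorter than the calculated value. The potential was fitted to ωB97M-V in def2-TZVPD. A shift fitted to DFT on similar steps lowered the energy of the saddle point by three tenths of a kcal/mol. Electronic energies include no zero-point energy, and a hydrogen moves in this step.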